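I read the drawing first, because two small molecules meet here and each carries a familiar group right beside its reacting atoms. In the azide `COC(=O)C[N:7]=[N+:5]=[N-:6]`, N7 is the nitrogen bonded to a methylene carbon, and that methylene is attached to the carbonyl carbon of a methyl ester. N5 is the middle nitrogen, with the formal plus charge, and N6 is the end nitrogen, with the formal minus charge. In the partner `CS(=O)(=O)[C:4]#[N:3]`, C4 is the carbon of the cyano group and carries the methylsulfonyl group directly, through carbon to sulfur, while N3 is the cyano nitrogen and has no other substituent.

The change as drawn is `COC(=O)C[N:7]=[N+:5]=[N-:6].CS(=O)(=O)[C:4]#[N:3]>>COC(=O)C[n:7]1[n:5][n:6][n:3][c:4]1S(C)(=O)=O`.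

The step drawn here, read from left to right, is a 1,3-dipolar cycloaddition of an organic azide to a cyano group.

Two bonds form: N7-C4 and N6-N3. No atom leaves, so everything in both starting molecules ends up in one product. That product holds a five-membered ring of four nitrogens and one carbon. C4 keeps the methylsulfonyl group, and N7 keeps the methylene with its ester.

That much comes from the drawing alone. Three things stay open until the calculation speaks: where the transition state lies, how high the barrier is, and how far the forming bonds have come there.

The setting, unless another is named: electronic energy, B3LYP-D3(BJ)/def2-SVP, the gas phase, with a barrier measured from the complex of the two partners. The bond orders are of Wiberg's kind, in the IAO basis.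

Where on the way does the transition state lie? The transition state is reached at 37% of the stretch of the path in which the bonds change.

The atoms to look at are N7, C4, N6 and N3. 37% into the stretch of the path in which the bonds change, the electronic energy at B3LYP-D3(BJ)/def2-SVP in the gas phase stands at 14.6 kcal/mol above the complex of the two partners; N7-C4 is 1.84 Å long (bond order 0.45), N6-N3 is 2.34 Å long (0.25).

How high is the climb for someone planning to run this? In the calculation the climb is a 14.6 kcal/mol barrier at B3LYP-D3(BJ)/def2-SVP in the gas phase, in electronic energy, above the complex of the two partners. Beside that figure comes a 19.0 kcal/mol barrier at ωB97M-V/def2-TZVP//B3LYP-D3(BJ)/def2-SVP in the gas phase, in electronic energy, above the complex of the two partners.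

How far have the forming bonds come at the transition state? At the transition state the two forming bonds stand, on average, at 27% of their change in bond order; under 40% counts as early and over 60% as late, so it is early; the per cent of the stretch measures something else, the place on the way.

The path has a single stage.

Now back to the same four atoms, N7 with C4 and N6 with N3. 75% into the stretch of the path in which the bonds change, the electronic energy at B3LYP-D3(BJ)/def2-SVP in the gas phase stands at 4.5 kcal/mol below the complex of the two partners; N7-C4 is 1.43 Å long (bond order 1.03), N6-N3 is 1.87 Å long (0.77).

The path goes on beyond the point at 75% of that stretch: the energy there is still 28.3 kcal/mol above the minimum at the product end of the path. The calculation gives a reaction energy of -32.8 kcal/mol at B3LYP-D3(BJ)/def2-SVP in the gas phase, in electronic energy, between the minima at the two ends of the path.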